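`[cH:8]1[c:5](c(ncc1)Oc1ccccc1)[N:1]([C:2](=[O:7])[CH2:4][F:6])[CH2:3]c1ccccc1OC`

N1 is bonded to the carbonyl carbon C2, the benzylic carbon C3 and the ring carbon C5. C2 bears the oxygen O7 and the fluoromethyl carbon C4, which holds the fluorine F6. C3 links N1 to a benzene ring with a methoxy group on the ring carbon next to the point of attachment. C5 belongs to a pyridine ring: the ring carbon on its far side from C8 carries a phenoxy group and is itself bonded to the ring nitrogen, and C8 bears only hydrogen. The whole molecule is drawn here: `[cH:8]1[c:5](c(ncc1)Oc1ccccc1)[N:1]([C:2](=[O:7])[CH2:4][F:6])[CH2:3]c1ccccc1OC`. The moving part is C2-N1. The motion is a turn about the carbon-nitrogen bond in an N-aryl amide. Before the turn C5 stands on the side of O7, and after the turn C3 does. Structures and energies were computed with OrbMol v2, a neural network potential.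

The forecaster began from the amide bond, reasoning that its partial double-bond character set the scale and that a simple tertiary amide in the gas phase offered the reference point. It then noted that N1 also shared its lone pair with the electron-poor pyridine ring, even though the ortho phenoxy group held that ring twisted, and it judged that this competition weakened the amide resonance a little. Crowding around N1 from the benzyl and aryl groups, it reasoned, destabilised the planar minimum more than the twisted saddle, while the electron-pulling fluoromethyl group strengthened the bond and offset only part of this. In the start it saw the aryl ring beside O7, with the electron density of the ring pressed against the oxygen lone pairs, and it recalled that such anilide-type amides tended to keep the ring away from oxygen, beside the acyl substituent. The end form had that arrangement, so the forecaster placed the end beneath the start, allowing a small cost for the fluorine near the ring. Since the start was then the less stable form, it reduced the barrier counted from that start below the usual amide figure. At the saddle it pictured the nitrogen lone pair losing overlap with the carbonyl, N1 pyramidalising, and the axis stretching to a nearly single bond.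

Gas-phase electronic energy is meant, measured from the starting minimum. The computation gives a barrier of 16.1 kcal/mol. One starting conformer underlies the barrier. The step ends 3.0 kcal/mol below its start, which leaves a barrier of 19.1 kcal/mol for the way back. On the barrier the forecaster said 13.5 kcal/mol, which is 2.6 kcal/mol too low, and the guess of -2.0 kcal/mol for end minus start was 1.0 kcal/mol too high. The potential was built to copy ωB97M-V in def2-TZVPD.

The geometry follows, beginning with the axis. At the saddle point C2-N1 comes to 1.42 Å; it is 1.36 Å before the turn and 1.36 Å after the turn. For the axis at the saddle point the guess came to 1.44 Å, 0.02 Å too long. The angle sum at N1 reads about 345° in the transition state, against 360° before the turn and 359° after the turn. Attention then moves to the groups on N1. At the transition state both groups on N1 lean toward O7, one on each face of the carbonyl plane. The torsion angle O7-C2-N1-C3 moves from about 170° through 72° in the transition structure to about 5°. At the saddle point the dihedral angle O7-C2-N1-C5 comes to -68°; it is about -5° before the turn and about -165° after the turn. C2-C4 turns as well on the way: the torsion angle N1-C2-C4-F6 goes from about -50° through -34° in the transition state to about 35°. The twist about N1-C5 (zero when flat) reads about 70° at the transition state, against about 75° before the turn and about 75° after the turn. Just one of the two ways over the top was calculated.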